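Drawn out, the cyclobutyl member is `CC(C)([c:8]1[n:3][s:7][c:5](=O)[o:6]1)C1CCC1` and the propanoyl member is `CCC(=O)C(C)(C)[c:8]1[n:3][s:7][c:5](=O)[o:6]1`. Both carry the same five-membered ring. Its carbon C8 bears a quaternary carbon with two methyl groups, and its carbon C5 bears a carbonyl oxygen. The one change stands on that quaternary carbon: a cyclobutyl group in one member and a propanoyl group in the other. The varied group is bonded to no ring atom, and the quaternary carbon lies between it and C8. For the cyclobutyl member the step reads `CC(C)(C1CCC1)[c:8]1[n:3][s:7][c:5](=O)[o:6]1>>CC(C)(C1CCC1)[C:8]#[N+:3][S-:7].O=[C:5]=[O:6]`, and the propanoyl member carries the same labels. Two bonds break, C8-O6 and S7-C5, and the ring falls apart.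

The forecaster reasoned that neither group could conjugate with the ring through the saturated spacer. It reasoned that only inductive and through-space effects would remain. The forecaster expected the withdrawing propanoyl group to raise the barrier very slightly. It also thought that the ketone oxygen might stabilise the reactant through a weak contact with the ring sulfur. The forecaster judged that the spacer would attenuate both effects. The forecaster concluded that the cyclobutyl barrier would lie nominally below the other and that the two would count as the same.

The level is ωB97M-V/def2-TZVP//B3LYP-D3(BJ)/def2-SVP in the gas phase and the energies are given in electronic energy, unless something else is named; a barrier is counted from the reactant at its lowest located minimum. The blind forecast that the two barriers would come out about the same does not hold: the barrier in electronic energy above the reactant at its lowest located minimum at ωB97M-V/def2-TZVP//B3LYP-D3(BJ)/def2-SVP in the gas phase for the cyclobutyl member, 36.9 kcal/mol, is lower than that for the propanoyl member, 38.6 kcal/mol. Between the two members, the barrier in electronic energy above the reactant at its lowest located minimum at ωB97M-V/def2-TZVP//B3LYP-D3(BJ)/def2-SVP in the gas phase of the cyclobutyl member lies 1.7 kcal/mol below that of the propanoyl member. For the size of that difference, the blind forecast of 0.6 kcal/mol for the gap between the two barriers in electronic energy above the reactant at its lowest located minimum at ωB97M-V/def2-TZVP//B3LYP-D3(BJ)/def2-SVP in the gas phase came out 1.1 kcal/mol too small.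

The transition states come next, and with them the question of how far each breaking bond has come. Here the bond orders are of Wiberg's kind, in the IAO basis and the charges are IAO charges, at B3LYP-D3(BJ)/def2-SVP. Of the two bonds, C8-O6 stands at the ring carbon that carries the quaternary centre, and S7-C5 lies across the ring from it. At the transition state of the cyclobutyl member, S7-C5 is less advanced than C8-O6, and at the transition state of the propanoyl member, S7-C5 is less advanced than C8-O6. Setting the members side by side, the two members are about the same in the share of its change in bond order that C8-O6 has made, the share of its change in bond order that S7-C5 has made, the charge on C8, the charge on S7, the charge on C5 and the charge on O6, all at the transition state. Along the path, the transition state is late in both members.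

As drawn, the step ends at `CC(C)([C:8]#[N+:3][S-:7])C1CCC1` for the cyclobutyl member and at `CCC(=O)C(C)(C)[C:8]#[N+:3][S-:7]` for the propanoyl member, each with carbon dioxide, `O=C=O`. C8 and N3 are then joined by a triple bond. For these two end points, the reaction energy in electronic energy between the separate, relaxed molecules of the two sides at ωB97M-V/def2-TZVP//B3LYP-D3(BJ)/def2-SVP in the gas phase for the cyclobutyl member, 19.9 kcal/mol, is lower than that for the propanoyl member, 22.1 kcal/mol. With the energies of the geometry optimisation itself, the barrier in electronic energy above the reactant at its lowest located minimum at B3LYP-D3(BJ)/def2-SVP in the gas phase for the propanoyl member, 31.9 kcal/mol, and that for the cyclobutyl member, 31.1 kcal/mol, are about the same.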